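Start with the groups you can read off the drawing, `O=[C:3]1[CH2:5]C[C@@H:7]1O>>O=[C:3]=[CH:5]C[CH2:7]O`: C3 is a ketone carbon, double-bonded to its oxygen, and its neighbour C7 carries a hydroxyl group.

A class here gathers steps in which the same bonds change; in this step a carbon-hydrogen bond forms, a carbon-carbon bond breaks, a carbon-hydrogen bond breaks and a carbon-carbon single bond becomes a double bond; its fellow members are steps that start from one molecule, from two public data sets, recomputed here. The sorting looks at the changing bonds and at which of them share an atom, at nothing beyond in the molecule; the members hold up to 10 non-hydrogen atoms.

What is the starting molecule? It is a cyclobutanone, a ring of four carbons: C3, C5, C7 and one unlabelled methylene carbon that links C5 to C7. C3 stands between C5 and C7. C5 is a methylene group, and H5 is one of its two hydrogens. C7 also bears one hydrogen of its own, and it is the ring's one stereocentre.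

Which bonds change? C7-C3 breaks. C5-H5 breaks and C7-H5 forms. C5-C3 rises to a double bond. At the transition state the reacting atoms C3, C5, H5 and C7 form a ring of four atoms.

And what do you get? An open-chain ketene: C3 now bears two double bonds, one to its oxygen and one to C5, C5 bears a single hydrogen, and C7 has become a methylene group beside its hydroxyl.

The two barriers are taken from the minimum at the reactant end of the path; one level serves throughout, B3LYP-D3(BJ)/def2-SVP in the gas phase, for geometries and harmonic frequencies too; in this class one molecule passes through the saddle point. Zero-point energy is what a molecule's vibrations keep at absolute zero; a barrier takes in its change from starting point to saddle point. This step has an electronic barrier of 77.5 kcal/mol; with zero-point energy it stands at 74.2 kcal/mol: a correction of -3.3 kcal/mol. 270 of this class's steps give a median correction of -3.7 kcal/mol; their middle four fifths span -5.7 kcal/mol to -2.9 kcal/mol; the step told here lies inside that range. The rule to carry over: electronic barrier less 3.7 kcal/mol gives the barrier with zero-point energy, within 2.0 kcal/mol for at least four in five counted steps. 77.5 kcal/mol less 3.7 kcal/mol leaves 73.8 kcal/mol; computed: 74.2 kcal/mol; the gap, 0.4 kcal/mol, lies inside the margin.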